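One group changes, and nothing else. I start with the isobutyl member, `CC(C)C[C:6]#[N+:4][CH-:7][CH:5]=[C:8](C)[CH3:9]>>CC(C)C/[CH:6]=[N:4]/[CH:7]=[CH:5]\[C:8](C)=[CH2:9]`. Beside it I set the cyano member, `C[C:8]([CH3:9])=[CH:5][CH-:7][N+:4]#[C:6]C#N>>C[C:8](=[CH2:9])/[CH:5]=[CH:7]\[N:4]=[CH:6]\C#N`. The change is the group on C6.

I read the skeleton. In each reactant, C6 is triply bonded to N4, N4 carries a positive charge, and C7 carries a negative one. Then comes C5, double-bonded to C8, and C8 holds a methyl group and C9. In each product, the former H9 sits on C6 and C6 is double-bonded to N4. H9-C9 breaks and H9-C6 forms, in the same step. C9-C8 rises to a double bond. C8-C5 drops to a single bond. C5-C7 rises to a double bond.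

I place the group now. C6 gains a bond, and the group stands directly on that atom. It is on a reacting atom, with nothing in between.

Three questions are open. How high is the barrier in each member? What does each transition state look like? Where does each step end?

I take the barrier to begin with. Energies are given in electronic energy at ωB97M-V/def2-TZVP//B3LYP-D3(BJ)/def2-SVP in the gas phase and a barrier is counted from the reactant at its lowest located minimum, unless something else is named. I go from one member to the other: from the cyano member to the isobutyl member the barrier in electronic energy above the reactant at its lowest located minimum at ωB97M-V/def2-TZVP//B3LYP-D3(BJ)/def2-SVP in the gas phase goes down by 1.5 kcal/mol, from 16.2 kcal/mol to 14.7 kcal/mol.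

Now the transition states. The bond orders are of Wiberg's kind, in the IAO basis and the charges are IAO charges, at B3LYP-D3(BJ)/def2-SVP. The group stands on C6. The bond to ask about next is H9-C6, the new one, and I weigh it against H9-C9. Has H9-C6 come further than H9-C9 in the cyano member? H9-C9 and H9-C6 are about equally far along at the transition state of the cyano member. And in the isobutyl member? At the transition state of the isobutyl member, H9-C9 and H9-C6 are about equally far along.

Where on the path does each saddle point stand? The transition state is central in both members.

I look at the migrating hydrogen and the carbon it departs from. The two members are about the same in the mean share of their change in bond order that the two forming and breaking bonds have made, the charge on H9, the charge on C9 and the synchronicity, all at the transition state.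

I go back to the atom that carries the group. What charge does C6 hold at each saddle point? The charge on C6 at the transition state of the cyano member, -0.02 e, is more negative than that at the transition state of the isobutyl member, 0.02 e.

Now the end of the step. Each member finishes with the former H9 on C6 and a methylene end at C9. How do the two products compare with their reactants? The reaction energy in electronic energy between the reactant and the product, each at its lowest located minimum at ωB97M-V/def2-TZVP//B3LYP-D3(BJ)/def2-SVP in the gas phase for the cyano member, -24.8 kcal/mol, is higher than that for the isobutyl member, -26.5 kcal/mol.

One thing remains, the barrier once more, this time from the calculation that gave the geometries. The barrier in electronic energy above the reactant at its lowest located minimum at B3LYP-D3(BJ)/def2-SVP in the gas phase for the isobutyl member, 12.2 kcal/mol, is lower than that for the cyano member, 13.5 kcal/mol.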